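`C[n:5]1[n:1][n:4][c:2](-c2ccc(Cl)cc2)[n:3]1>>C[N-:5][N+:3]#[C:2]c1ccc(Cl)cc1.[N:1]#[N:4]`

`C[n:5]1[n:1][n:4][c:2](C(F)(F)F)[n:3]1>>C[N-:5][N+:3]#[C:2]C(F)(F)F.[N:1]#[N:4]`

Each of the two reactions drawn here, read from left to right, is a loss of dinitrogen from a 2-substituted tetrazole to a nitrile imine.

The single change between the two structures is the group on C2: the 4-chlorophenyl member carries a 4-chlorophenyl ring there, and the trifluoromethyl member carries a trifluoromethyl group. Everything else is the same in both. Each starting molecule is a five-membered ring of one carbon, C2, and four nitrogens, N1, N3, N4 and N5, with a methyl group on N5. Going round the ring, C2 is joined to N3 and N4, N4 to N1, N1 to N5, and N5 to N3. Two ring bonds break in each reaction: C2-N4 and N5-N1. No new bond forms between atoms that were apart. The ring comes apart into two products. N1 and N4 leave as dinitrogen, drawn with a triple bond between them. The other product is the nitrile imine, a chain of C2, N3 and N5: C2-N3 is drawn as a triple bond, N3 carries a positive charge, N5 carries a negative one, and N5 still holds its methyl group. The varied group sits directly on C2, an atom whose bond to N4 breaks, and it stays on C2 in the product. In the 4-chlorophenyl member, the chlorine stands on the ring carbon opposite the one bonded to C2.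

A barrier means, for both members, the height above the reactant at its lowest located minimum; two barriers that lie 1.0 kcal/mol or less apart count as too close to call; the kind of energy and the level stay the same throughout: electronic energy, at B3LYP-D3(BJ)/def2-SVP; no structure is optimised anew in the solvent model: the geometries are the gas-phase ones.

The 4-chlorophenyl member's barrier stands at 44.4 kcal/mol and the trifluoromethyl member's at 45.1 kcal/mol in the gas phase, a gap of 0.7 kcal/mol: too close to call.

The barriers in a conductor-like polarizable continuum model of toluene are 46.2 kcal/mol for the 4-chlorophenyl member and 47.4 kcal/mol for the trifluoromethyl member; between the two lies a gap of 1.2 kcal/mol, the 4-chlorophenyl member being the lower.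

The change from the gas phase to the conductor-like model of toluene moves the 4-chlorophenyl member's barrier by +1.8 kcal/mol and the trifluoromethyl member's by +2.3 kcal/mol; the gap between the two, counted as the trifluoromethyl member's barrier less the 4-chlorophenyl member's, changes from +0.7 kcal/mol to +1.2 kcal/mol, by 0.5 kcal/mol.

Among 46 counted pairs that 46 reactions of the class form, the median size of a barrier's move is 1.7 kcal/mol, that of a gap's move 0.2 kcal/mol; 0.7 kcal/mol or less is the move of eight gaps in ten; among the 30 pairs with a called gap in the gas phase the order is the same in the conductor-like model of toluene for 27, the other way round for none and too close to call for 3; this pair is among those counted.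

As for a further pair of this class, the estimate of the gap in the conductor-like model of toluene is the gap in the gas phase, to within 0.7 kcal/mol in eight cases of ten; the barriers themselves move at least twice as far: 1.7 kcal/mol in the median against 0.2 kcal/mol; what is counted is what the change of medium does to a pair's gap, not the error of the continuum model.

The gap of this pair moves by 0.5 kcal/mol, which lies within the 0.7 kcal/mol that covers eight cases of ten; in the gas phase the two are too close to call; in the conductor-like model of toluene the 4-chlorophenyl member has the lower barrier.

How often such an estimate holds was counted on some computed cases of the class; for further cases it may hold less often.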